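`C[C:8]#[N+:3][O-:7].C[C:1](C)=[N:6]CC#N`

One methyl group sits on C8, two sit on C1, and a cyanomethyl group, a methylene carbon carrying a cyano group, sits on N6: `C[C:8]#[N+:3][O-:7].C[C:1](C)=[N:6]CC#N>>C[C:8]1=[N:3][O:7][C:1](C)(C)[N:6]1CC#N`. The step drawn here, read from left to right, is a 1,3-dipolar cycloaddition of a nitrile oxide to an imine. The nitrile oxide `C[C:8]#[N+:3][O-:7]` is the left-hand partner, a chain of C8, N3 and O7 with a triple bond C8-N3, a formal positive charge on N3 and a formal negative charge on O7. The imine `C[C:1](C)=[N:6]CC#N` is the other partner, with its double bond between C1 and N6 and with no hydrogen on C1. On the right stands one molecule, `C[C:8]1=[N:3][O:7][C:1](C)(C)[N:6]1CC#N`, a five-membered ring of C8, N3, O7, C1 and N6 that carries no formal charge. Two bonds are new: C8-N6 joins the carbon of the nitrile oxide to the nitrogen of the imine, and O7-C1 joins the oxygen of the nitrile oxide to the carbon of the imine. C8-N3 is drawn as a double bond on this side, and N6-C1 drops to a single bond. N6 now has three bonds to carbon, and C1 has its four bonds to two methyl carbons, O7 and N6.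

Reaction energies are differences between the separate, relaxed molecules of the two sides; electronic energies in the gas phase are used throughout; one set of geometries, optimised at B3LYP-D3(BJ)/def2-SVP, serves both levels. At B3LYP/def2-SVP this step's reaction energy is -33.8 kcal/mol; at B3LYP-D3(BJ)/def2-SVP it is -41.5 kcal/mol; that is a shift of -7.7 kcal/mol. Within the class, over 74 counted steps, the same change of level shifts the reaction energy by -7.3 kcal/mol in the median, by -8.3 kcal/mol to -5.7 kcal/mol in eight of ten; among those counted, this step lies inside that span. As to a further step of the class, the estimate of the reaction energy at B3LYP-D3(BJ)/def2-SVP is the value at B3LYP/def2-SVP less 7.3 kcal/mol; the margin is 1.6 kcal/mol (how far the span above reaches from its median); what the margin covers is the shift's spread among the counted steps, not the error of either level. For this step the rule yields -33.8 kcal/mol less 7.3 kcal/mol, that is -41.1 kcal/mol, where B3LYP-D3(BJ)/def2-SVP gives -41.5 kcal/mol; the difference, 0.4 kcal/mol, is inside the margin.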